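`C[C:6](C)=[N+:4](Cc1ccccc1)[BH3-:3]`

Start with what sits on the atoms. C6 carries two methyl groups and a double bond to N4. N4 carries a benzyl group and the boron B3, and it has a formal plus charge. B3 has three hydrogens, one of them named H3, and a formal minus charge. Here is the step as drawn: `C[C:6](C)=[N+:4](Cc1ccccc1)[BH3-:3]>>C[CH:6](C)[N:4](Cc1ccccc1)[BH2:3]`. The step drawn here, read from left to right, is a hydride shift from boron to carbon in the Lewis adduct of a borane and an imine. The step starts from the Lewis adduct of the borane and the imine, and the B-N bond stays; this calculation treats that adduct alone, in the gas phase.

H3 moves from B3 to C6. The new H3-C6 bond forms, B3-H3 breaks, and C6-N4 drops to a single bond. Both formal charges are gone on the product side, and C6 ends up holding two methyl groups, the former H3 and N4.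

What would the drawing alone suggest? The forecaster expected a step that runs downhill. It reasoned that a carbon-hydrogen bond would replace a weaker boron-hydrogen bond. It argued that the charge separation would disappear. It thought that nitrogen donation into the empty orbital on boron would add further stabilisation. The forecaster pictured a constrained geometry for the shift, with the hydrogen bridging boron and carbon at a poor angle. The forecaster concluded that a very hydridic hydrogen and an excellent electrophile at C6 would lower the barrier considerably. It judged the benzyl group on N4 to be a spectator.

Now the height of that climb. Energies are given in electronic energy at ωB97M-V/def2-TZVP//B3LYP-D3(BJ)/def2-SVP in the gas phase, unless something else is named, and a barrier is counted from the reactant at its lowest located minimum. The shift of H3 to C6 costs a barrier of 25.5 kcal/mol in electronic energy above the reactant at its lowest located minimum at ωB97M-V/def2-TZVP//B3LYP-D3(BJ)/def2-SVP in the gas phase. The blind forecast of 20.0 kcal/mol for the barrier in electronic energy above the reactant at its lowest located minimum at ωB97M-V/def2-TZVP//B3LYP-D3(BJ)/def2-SVP in the gas phase came out 5.5 kcal/mol too low.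

Anyone quoting this step has to say where the count begins. This path offers a second zero in the minimum at its reactant end. Counted from there, the climb comes out as a barrier of 24.9 kcal/mol in electronic energy above the minimum at the reactant end of the path at ωB97M-V/def2-TZVP//B3LYP-D3(BJ)/def2-SVP in the gas phase.

Next comes the method. Here the geometries stay put and only the energy recipe changes. On the geometries optimised at B3LYP-D3(BJ)/def2-SVP, the saddle point's and those of the minima on both sides, the barrier in electronic energy above the reactant at its lowest located minimum in the gas phase comes to 27.2 kcal/mol at B3LYP-D3(BJ)/def2-SVP, 27.1 kcal/mol at B3LYP/6-31G(d), 27.3 kcal/mol at B3LYP-D3(BJ)/6-31G(d), 26.1 kcal/mol at ωB97X-D/def2-SVP and 25.5 kcal/mol at ωB97M-V/def2-TZVP. Three of those numbers can be set beside the one from the level that made the geometries. First, set against B3LYP-D3(BJ)/def2-SVP, B3LYP/6-31G(d)//B3LYP-D3(BJ)/def2-SVP moves the barrier, counted from the reactant at its lowest located minimum, by 0.1 kcal/mol, which counts as about the same, both in electronic energy in the gas phase. Second, set against B3LYP-D3(BJ)/def2-SVP, B3LYP-D3(BJ)/6-31G(d)//B3LYP-D3(BJ)/def2-SVP moves the barrier, counted from the reactant at its lowest located minimum, by 0.1 kcal/mol, which counts as about the same, both in electronic energy in the gas phase. Third, set against B3LYP-D3(BJ)/def2-SVP, ωB97X-D/def2-SVP//B3LYP-D3(BJ)/def2-SVP lowers the barrier, counted from the reactant at its lowest located minimum, by 1.1 kcal/mol, both in electronic energy in the gas phase.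

That leaves where the step leads. The calculation reaches a reaction energy in electronic energy between the separate, relaxed molecules of the two sides at ωB97M-V/def2-TZVP//B3LYP-D3(BJ)/def2-SVP in the gas phase that comes to -23.2 kcal/mol. The blind forecast of -30.0 kcal/mol for the reaction energy in electronic energy between the separate, relaxed molecules of the two sides at ωB97M-V/def2-TZVP//B3LYP-D3(BJ)/def2-SVP in the gas phase came out 6.8 kcal/mol too low. The path shows a reaction energy in electronic energy between the minima at the two ends of the path at ωB97M-V/def2-TZVP//B3LYP-D3(BJ)/def2-SVP in the gas phase that comes to -23.3 kcal/mol. The same two minima show a reaction energy in electronic energy between the minima at the two ends of the path at B3LYP-D3(BJ)/def2-SVP in the gas phase that comes to -23.1 kcal/mol.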